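In `CCC[C:3](=[CH2:2])[CH2:6][S@@:7](C)=[O:5]>>CCC[C:3]([CH2:2][O:5][S:7]C)=[CH2:6]`, a propyl chain sits on C3 and a methyl group sits on S7. The step drawn here, read from left to right, is a [2,3]-sigmatropic rearrangement of an allylic sulfoxide or selenoxide (the Mislow-Evans type). The reactant, `[CH2:2]=[C:3](CCC)[CH2:6][S@@:7](C)=[O:5]`, is an allylic sulfoxide: C3 is doubly bonded to the terminal methylene carbon C2 and singly bonded to the methylene carbon C6, and C6 is bonded to S7, which is double-bonded to O5 and is drawn with a defined configuration. The product, `[CH2:6]=[C:3](CCC)[CH2:2][O:5][S:7]C`, is a sulfenate ester, with S7 bonded to O5 and O5 bonded to the allylic carbon C2, and no configuration is marked at S7. C2-O5 is the new bond on the product side, and C6-S7 is lost. C3-C6 rises to a double bond, which leaves C6 as the terminal methylene carbon of the product. C2-C3 drops to a single bond, and S7-O5 drops to a single bond. Each reaction energy is taken between the reactant and the product, each at its lowest located minimum; one set of geometries, optimised at B3LYP-D3(BJ)/def2-SVP, serves both levels; all energies are electronic energies in the gas phase. From B3LYP-D3(BJ)/def2-SVP to ωB97M-V/def2-TZVP this step's reaction energy goes from -9.6 kcal/mol to 2.4 kcal/mol; the shift is +12.0 kcal/mol; the reaction energy's sign turns between the two levels. Over 139 counted steps of this class, the shift has a median of +8.8 kcal/mol, eight of ten from +2.1 kcal/mol to +10.7 kcal/mol; this step is among those counted and lies over that span. Given a further step of the class, the estimate of the reaction energy at ωB97M-V/def2-TZVP is the value at B3LYP-D3(BJ)/def2-SVP plus 8.8 kcal/mol, usually to within 6.7 kcal/mol (how far that span reaches from its median); it is the shift's spread that the margin measures: how near either level comes to the true value is another matter. For this step the rule yields -9.6 kcal/mol plus 8.8 kcal/mol, that is -0.8 kcal/mol; the calculation at ωB97M-V/def2-TZVP has 2.4 kcal/mol, 3.2 kcal/mol away, inside the margin; since the margin is the span's longer side, a step beyond the end nearer the median can still lie inside it.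

How often such an estimate holds was counted on some computed cases of the class; for further cases it may hold less often.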